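The question is how high the barrier of `c1ccccc1[C@H]([N:4]([C@H](C(C)C)c1nn(-c2ccc(C(F)(F)F)cc2)cc1)CCC[CH2:6][Br:3])C>>[N+:4]1([C@H](C)c2ccccc2)([C@H](C(C)C)c2nn(cc2)-c2ccc(C(F)(F)F)cc2)[CH2:6]CCC1.[Br-:3]` stands and how long N4-C6 and C6-Br3 are at the saddle point.

The forecaster reasoned that a neutral molecule would become a separated cation and anion here. It expected this charge separation to be costly in the gas phase. As drawn, the step is a cyclisation in which an amine expels bromide from its own chain.

The forecaster thought bromide a good leaving group and C6 unhindered, and it expected both to help. The forecaster reasoned that the five-membered closure would keep the nucleophile close. The forecaster mistakenly thought that the tether would prevent a collinear approach at C6 and so cost some energy, but such a closure, with the leaving group outside the ring, allows a nearly collinear attack. The forecaster reasoned that quaternisation would push the two branched groups on N4 together and raise the energy. The forecaster judged the pyrazole electron-poor and expected it to lower slightly the nucleophilicity of N4. The large aromatic system and the nearby hydrogens should give the departing bromide some electrostatic support. On balance the forecaster guessed one figure for the barrier.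

For the lengths, the forecaster reasoned that costly charge separation would make the transition state late for bromide departure. It expected C6-Br3 to be stretched accordingly. It expected N4-C6 to be fairly advanced at that point. The groups on N4 and the constraints of ring closure should keep N4-C6 above its length in the product.

The source of both geometries and energies is OrbMol v2 (a neural network potential). The zero is the starting minimum, with gas-phase electronic energy.

The step has a 31.0 kcal/mol barrier. The blind guess of 25.0 kcal/mol for the barrier came out 6.0 kcal/mol too low. The calculation also returns a reaction energy that comes to 6.9 kcal/mol from one end of the path to the other, where the products stay together as an ion pair. One starting conformer underlies the barrier.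

Now the two changing bonds at the saddle point. The bond orders are of Wiberg's kind, computed with GFN2-xTB. The optimised structure carries N4-C6 with a bond order of 0.33 in the transition state and C6-Br3 with a bond order of 0.53.

The breaking bond comes up now. The reactant has C6-Br3 measuring 1.96 Å at the reactant end, and the saddle point has C6-Br3 measuring 2.53 Å at the saddle point. The forecast of 2.55 Å for C6-Br3 came out 0.02 Å too long.

The forming bond closes the ring. The product has N4-C6 at 1.53 Å at the product end, and the transition state has N4-C6 measuring 2.07 Å at the saddle. The forecast of 2.05 Å for N4-C6 turned out 0.02 Å too short. The potential approximates ωB97M-V with def2-TZVPD. The uphill reaction energy belongs to the gas phase. A polar solvent stabilises the ammonium and bromide ions, and there such a ring closure runs downhill.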